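`C=CC[N+:5](=[CH2:8])[O-:3].CS[C:7]#[C:6]C`

What has to happen at C8-C6 and O3-C7 in `C=CC[N+:5](=[CH2:8])[O-:3].CS[C:7]#[C:6]C>>C=CC[N:5]1[CH2:8][C:6](C)=[C:7](SC)[O:3]1`, and what barrier comes with that step?

As drawn, from left to right, this step is a 1,3-dipolar cycloaddition of a nitrone to an alkyne.

Let us take the bonds one at a time. Two bonds have to be made: C8-C6 and O3-C7. Nothing has to be broken outright: every pair of atoms joined in the two reactants stays joined in the product. What changes in the existing bonds is their order as drawn. C8-N5 is a double bond in the nitrone and drops to a single bond. C6-C7 is a triple bond in the alkyne and is drawn as a double bond in the product. N5-O3 is drawn as a single bond on both sides of the arrow.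

Now the two molecules. In the nitrone `C=CC[N+:5](=[CH2:8])[O-:3]`, N5 carries the formal positive charge and three substituents: O3, which carries the formal negative charge; C8, a methylene end with two hydrogens; and an allyl group, whose carbon-carbon double bond stands apart from the labelled atoms and appears unchanged in the product. In the alkyne `C[C:6]#[C:7]SC`, C6 bears a methyl group. C7 bears a sulfur atom, which in turn carries a methyl group of its own. As drawn, the methylene carbon C8 goes to the methyl-bearing C6, and O3 goes to the sulfur-bearing C7. At the saddle point the reacting atoms C8, C6, C7, O3 and N5 form a ring of five atoms.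

What is new in the product `C=CC[N:5]1[CH2:8][C:6](C)=[C:7](SC)[O:3]1` is a five-membered ring closed through the two new bonds, with a carbon-carbon double bond between C6 and C7, and with the formal charges on N5 and O3 gone.

On geometries from B3LYP-D3(BJ)/def2-SVP throughout: electronic energies in the gas phase, with barriers from the separated molecules. At B3LYP/def2-SVP this step's barrier is 16.6 kcal/mol, at B3LYP-D3(BJ)/def2-SVP 7.5 kcal/mol: a move by -9.1 kcal/mol. The 194 steps of its class computed alike show -7.7 kcal/mol in the median for that change, eight of ten between -9.1 kcal/mol and -6.1 kcal/mol: this step lies at the lower edge of that span. The barrier at B3LYP/def2-SVP with the class's median added came within 1.6 kcal/mol of the barrier at B3LYP-D3(BJ)/def2-SVP in eight of ten or more of these steps: allow for as much on a next step of the class. For this step too the sum came within the allowance: 8.9 kcal/mol, 1.4 kcal/mol from its barrier at B3LYP-D3(BJ)/def2-SVP; with nothing added the two barriers lie 9.1 kcal/mol apart; this step is one of the 194 steps counted.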